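I read this scheme as I read any other, starting with what hangs on the atoms that have to react in `Clc1ccc([C:5]#[N+:6][S-:9])cc1.CC(C)(C)[C:8]#[CH:3]>>CC(C)(C)[c:8]1[s:9][n:6][c:5](-c2ccc(Cl)cc2)[cH:3]1`. As drawn, from left to right, this step is a 1,3-dipolar cycloaddition of a nitrile sulfide to an alkyne.

In the first molecule, C5 carries a para-chlorophenyl ring, with the chlorine on the ring carbon opposite that attachment. C5 is joined by a triple bond to N6, which carries a formal plus charge. N6 is joined to S9, which carries a formal minus charge and has no other substituent. The part that reacts is therefore a three-atom chain with an aryl group at one end and a bare sulfur at the other.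

The second molecule is tert-butylacetylene, a terminal alkyne. C8 carries the tert-butyl group, whose central carbon bears three methyl groups, and C3, at the other end of the triple bond, carries one hydrogen.

Two bonds form in this step. The new C5-C3 bond joins the aryl-bearing carbon to the hydrogen-bearing alkyne carbon, and the new S9-C8 bond joins the sulfur to the alkyne carbon with the tert-butyl group. C5-N6 and C3-C8, both drawn as triple bonds on the left, are ring bonds on the right. What is new in the product is a neutral five-membered ring of S9, N6, C5, C3 and C8, with the tert-butyl group on the carbon bonded to sulfur, the aryl group on the carbon bonded to nitrogen, and the hydrogen on the carbon between them.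

Gas phase, electronic energies, barriers from the separated molecules; the geometries come from B3LYP-D3(BJ)/def2-SVP. At B3LYP-D3(BJ)/def2-SVP this step's barrier is 6.4 kcal/mol, at ωB97M-V/def2-TZVP 11.2 kcal/mol: a move by +4.8 kcal/mol. For that change the class's median is +3.9 kcal/mol over 298 steps computed alike; eight of ten lie between +3.2 kcal/mol and +5.3 kcal/mol; this step lies inside that span. In eight of ten or more of these steps the class's median, added to the barrier at B3LYP-D3(BJ)/def2-SVP, gave the barrier at ωB97M-V/def2-TZVP to within 1.4 kcal/mol: on a next step of the class computed alike allow for that much. For this step too the sum came within the allowance: 10.3 kcal/mol, 0.9 kcal/mol from its barrier at ωB97M-V/def2-TZVP.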